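A forecaster looking at this step has the structures, the bonds that change, the level, the medium and the question asked, and it has no number of the calculation. The step as drawn is `Clc1cccc([N:8]=[N+:9]=[N-:6])c1.C[C:7]([N+](=O)[O-])=[CH2:5]>>C[C@@:7]1([N+](=O)[O-])[N:6]=[N:9][N:8](c2cccc(Cl)c2)[CH2:5]1`. As drawn, from left to right, this step is a 1,3-dipolar cycloaddition of an azide to an alkene. Partner A is `[N-:6]=[N+:9]=[N:8]c1cccc(Cl)c1`, which bears N6, N8 and N9, and partner B is `[CH2:5]=[C:7](C)[N+](=O)[O-]`, which bears C5 and C7.

The drawing can be read directly. On the azide, N8 carries the chlorine-bearing aryl ring, N9 is the central nitrogen and N6 is the free terminal nitrogen. On the alkene, C5 is a methylene end, while C7 carries a methyl group and a nitro group. Two bonds form, N8-C5 and N6-C7, so a five-membered ring closes through N6, N9, N8, C5 and C7. N8-N9 and C5-C7 each drop to a single bond.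

The forecaster reasoned that the nitro group on C7 would leave the alkene electron poor. It expected the filled orbital of the azide to meet the empty orbital of the alkene. It also expected the largest coefficient of that empty orbital on C5, and it mistook N6 for the most nucleophilic azide end, which is in fact the substituted nitrogen N8. From that mistaken premise, the forecaster judged that joining N6 to C7 would run against the electronic matching. It reasoned that this pairing would also bring the terminal nitrogen onto the substituted carbon beside the nitro group. The forecaster expected a barrier raised by this supposed mismatch and by the entropy lost in bringing two molecules together. N8-C5 should be the shorter and more advanced forming bond at the exposed carbon C5, and N6-C7 should stay longer at the substituted carbon C7. The forecaster concluded that the transition state should be central along the path.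

The geometry comes first. The optimised saddle point has N8-C5 at 2.06 Å at the transition state. The forecast of 2.10 Å for N8-C5 came out 0.04 Å too long, which counts as a hit. On the other side of the forming ring, the same structure has N6-C7 at 2.20 Å. The forecast of 2.30 Å for N6-C7 came out 0.10 Å too long, which counts as a hit. The finished ring, for scale, has N8-C5 at 1.46 Å at the product end of the path and N6-C7 at 1.49 Å.

How far have the bonds come at the saddle point? Bond orders are Wiberg bond orders in the IAO basis and charges are IAO charges, at B3LYP-D3(BJ)/def2-SVP. The two new contacts show N8-C5 with a bond order of 0.38 at the transition state and N6-C7 with a bond order of 0.31. Within the partners, the same point has N8-N9 with a bond order of 1.38, C5-C7 with a bond order of 1.47 and N6-N9 with a bond order of 2.14. N8-C5 has made 40% of its change in bond order, and N6-C7 has made 32% of its change in bond order. On average the two forming bonds stand at 36% of their change in bond order. The pair of new bonds shows a synchronicity of 0.89 at the transition state, and the path has a single stage. The blind forecast that the transition state would be central does not hold: this is an early transition state.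

Between the partners, partner A has given up 0.03 e of charge at the transition state, and partner B has taken up 0.03 e of charge at the transition state. The separated molecules offer two pairings of filled and empty orbital, and the gap from the HOMO of partner B to the LUMO of partner A at B3LYP-D3(BJ)/def2-SVP, 6.7 eV, is larger than the gap from the HOMO of partner A to the LUMO of partner B at B3LYP-D3(BJ)/def2-SVP, 4.1 eV.

What remains is the energy of the climb. Energies are given in free energy (harmonic, 1 atm) at ωB97M-V/def2-TZVP//B3LYP-D3(BJ)/def2-SVP in the gas phase, unless something else is named, and a barrier is counted from the separated molecules. Bending the azide costs the path 20.3 kcal/mol of electronic energy to distort partner A into its transition-state shape at B3LYP-D3(BJ)/def2-SVP in the gas phase. Bending the alkene costs it 8.2 kcal/mol of electronic energy to distort partner B into its transition-state shape at B3LYP-D3(BJ)/def2-SVP in the gas phase. Set against these stands an electronic interaction energy of -16.5 kcal/mol between the two distorted partners at the transition state at B3LYP-D3(BJ)/def2-SVP in the gas phase. Over the whole step the calculation gives a reaction energy in free energy (harmonic, 1 atm) between the separate, relaxed molecules of the two sides at ωB97M-V/def2-TZVP//B3LYP-D3(BJ)/def2-SVP in the gas phase that comes to -12.7 kcal/mol. On the way to the product lies a 12.1 kcal/mol barrier in electronic energy above the separated molecules at B3LYP-D3(BJ)/def2-SVP in the gas phase. The climb on the free-energy scale is a 30.7 kcal/mol barrier in free energy (harmonic, 1 atm) above the separated molecules at ωB97M-V/def2-TZVP//B3LYP-D3(BJ)/def2-SVP in the gas phase. The blind forecast of 29.0 kcal/mol for the barrier in free energy (harmonic, 1 atm) above the separated molecules at ωB97M-V/def2-TZVP//B3LYP-D3(BJ)/def2-SVP in the gas phase came out 1.7 kcal/mol too low, which counts as a hit.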